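Which of the two new bonds forms first in this reaction, and how high is the climb?

Start with the two molecules as drawn, `C/[N+:8]([CH2-:4])=[CH:9]/[C:1](C)=O` and `C/[CH:2]=[CH:5]/OC(F)(F)F`. In the first, N8 carries a methyl group and a positive formal charge. N8 is bonded to C4, a methylene end with a negative formal charge, and by a double bond to C9. C9 carries one hydrogen and a carbonyl group, whose carbon C1 bears a methyl group. In the second, a double bond joins C2 and C5. C2 carries a methyl group, and C5 carries an oxygen atom that bears a trifluoromethyl group.

The reaction as a whole reads `C/[N+:8]([CH2-:4])=[CH:9]/[C:1](C)=O.C/[CH:2]=[CH:5]/OC(F)(F)F>>C[N:8]1[CH2:4][C@H:5](OC(F)(F)F)[C@@H:2](C)[C@H:9]1[C:1](C)=O`. On the right, the atoms N8, C4, C5, C2 and C9 stand in a ring. Two bonds form, C9-C2 and C4-C5, and C2-C5 and N8-C9 each drop to a single bond. The step drawn here, read from left to right, is a 1,3-dipolar cycloaddition of an azomethine ylide to an alkene.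

Two conventions come next. What follows is electronic energy at B3LYP-D3(BJ)/def2-SVP in the gas phase, with each barrier counted from the complex of the two partners, wherever nothing else is named. Bond orders are Wiberg bond orders in the IAO basis and charges are IAO charges.

Now keep your eye on the atom pairs C9 and C2, and C4 and C5. The point at 3% of the stretch of the path in which the bonds change has an electronic energy at B3LYP-D3(BJ)/def2-SVP in the gas phase of 6.3 kcal/mol above the complex of the two partners, with 2.94 Å for C9-C2 (bond order 0.05), 2.65 Å for C4-C5 (0.08).

Where does the transition state lie? The transition state comes at 35% of the stretch of the path in which the bonds change.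

How high does it stand? The calculation gives a barrier of 11.7 kcal/mol above the complex of the two partners, in electronic energy at B3LYP-D3(BJ)/def2-SVP in the gas phase. Beside it stands a barrier of 14.0 kcal/mol above the complex of the two partners, in electronic energy at ωB97M-V/def2-TZVP//B3LYP-D3(BJ)/def2-SVP in the gas phase. In shape this transition state is exo, with the methyl group on C2 as the reference group, and s-cis at the carbonyl group on C9.

Which of the two new bonds has come further at the transition state? At the transition state, C4-C5 is further along than C9-C2.

And do C4-C5 and C9-C2 change together, or one after the other? Along the path C4-C5 changes before C9-C2.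

Where does each reach half of its change? C4-C5 reaches half of its change at 40% of the stretch of the path in which the bonds change, and C9-C2 reaches half of its change at 62% of that stretch. The path runs in one stage.

Now look again at C9 and C2, and at C4 and C5. The point at 97% of the stretch of the path in which the bonds change has an electronic energy at B3LYP-D3(BJ)/def2-SVP in the gas phase of 25.6 kcal/mol below the complex of the two partners, with 1.77 Å for C9-C2 (bond order 0.85), 1.54 Å for C4-C5 (0.97).

At 97% of that stretch the path is not yet at its end: the energy there lies 12.2 kcal/mol above the minimum at the product end of the path. The computed step has a reaction energy of -37.8 kcal/mol between the minima at the two ends of the path, in electronic energy at B3LYP-D3(BJ)/def2-SVP in the gas phase. For steps of this kind the more reliable ωB97M-V/def2-TZVP puts the reaction energy about 9 kcal/mol lower than B3LYP-D3(BJ)/def2-SVP does, which would make it about -47 kcal/mol for this step.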